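Start with the groups on the reacting atoms in `CC(C)/[CH:4]=[S+:9]/[O-:3].C[C:5](C)=[CH2:8]>>CC(C)[C@H:4]1[S:9][O:3][CH2:8][C:5]1(C)C`. C4 carries an isopropyl group and one hydrogen, and it is double-bonded to S9, which in turn carries O3. S9 bears a formal positive charge and O3 a formal negative one. C5 carries two methyl groups, and C8 is a methylene end. The step drawn here, read from left to right, is a 1,3-dipolar cycloaddition of a sulfine (a thiocarbonyl oxide) to an alkene. Partner A is `CC(C)/[CH:4]=[S+:9]/[O-:3]`, which bears O3, C4 and S9, and partner B is `[CH2:8]=[C:5](C)C`, which bears C5 and C8.

Two bonds form, C4-C5 and O3-C8. C4-S9 drops to a single bond, and so does C5-C8. The product is a ring of five atoms. What the drawing cannot tell is what the saddle point looks like, and how high it lies.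

The forecaster reasoned that C4-C5 would join two substituted centres, whereas O3-C8 would join a small oxygen to an unsubstituted methylene. The frontier orbital coefficient of the alkene was expected to be larger on C8. O3-C8 should therefore stand ahead at the transition state, with C4-C5 lagging and long. The forecaster reasoned that the barrier would be raised by a weak dipole, an unactivated alkene and the loss of sulfine conjugation in the product.

Is there one barrier to ask about, or several? The path runs in one stage. Its saddle point has a single imaginary frequency of 455i cm-1. How long are the forming bonds there? The optimised structure has C4-C5 at 2.26 Å and O3-C8 at 2.09 Å at the transition state. The forecast of 2.45 Å for C4-C5 came out 0.19 Å too long. As to the other distance, the forecast of 2.05 Å for O3-C8 came out 0.04 Å too short, which counts as a hit.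

Distances between different pairs of atoms still leave the question of progress open. By bond order is meant the Wiberg bond order in the IAO basis, by charge the IAO charge, at B3LYP-D3(BJ)/def2-SVP. How far has each bond come? The bond order of C4-C5 at the transition state, 0.37, and that of O3-C8, 0.37, are about the same. C4-C5 has made 38% of its change in bond order at the transition state, and O3-C8 has made 37% of its change in bond order. Along the path C4-C5 and O3-C8 change together. On the sequence, the blind forecast that O3-C8 would be further along than C4-C5 at the transition state does not hold: C4-C5 and O3-C8 are about equally far along at the transition state. How even is that match? The calculation reports a synchronicity of 1.00 at the transition state.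

What of the bonds already present among the reacting atoms? The same structure has C4-S9 with a bond order of 1.30 at the transition state, C5-C8 with a bond order of 1.47 and S9-O3 with a bond order of 1.12. Which partner gives electrons? Partner B has given up 0.10 e of charge at the transition state, and partner A has taken up 0.10 e of charge at the transition state. Where on the path does the saddle point lie? The saddle point is early. The path ends with C4-C5 measuring 1.56 Å at the product end of the path and O3-C8 measuring 1.42 Å.

Now the energy, and a sceptic needs its terms stated. Barriers are counted from the complex of the two partners; unless something else is named they are given in electronic energy, in the gas phase, at ωB97M-V/def2-TZVP//B3LYP-D3(BJ)/def2-SVP. How high is the climb, and how much rests on the choice of method? With the saddle point and the minima on both sides kept as optimised at B3LYP-D3(BJ)/def2-SVP, the barrier in electronic energy above the complex of the two partners in the gas phase comes to 19.2 kcal/mol at B3LYP-D3(BJ)/def2-SVP, 21.5 kcal/mol at M06-2X/6-311+G(d,p), 27.2 kcal/mol at M06-2X/def2-TZVP, 24.1 kcal/mol at PBE0-D3(BJ)/def2-TZVP and 27.7 kcal/mol at ωB97M-V/def2-TZVP. The blind forecast of 22.0 kcal/mol for the barrier in electronic energy above the complex of the two partners at ωB97M-V/def2-TZVP//B3LYP-D3(BJ)/def2-SVP in the gas phase came out 5.7 kcal/mol too low.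

What does it cost to bend each partner into shape? The electronic distortion energy of partner B at B3LYP-D3(BJ)/def2-SVP in the gas phase, 11.3 kcal/mol, is smaller than that of partner A, 14.4 kcal/mol. Against those costs stands an electronic interaction energy of -12.8 kcal/mol between the two distorted partners at the transition state at B3LYP-D3(BJ)/def2-SVP in the gas phase.

One question remains: where does the step end? The ring closes with a reaction energy in electronic energy between the minima at the two ends of the path at ωB97M-V/def2-TZVP//B3LYP-D3(BJ)/def2-SVP in the gas phase that comes to -25.7 kcal/mol.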